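Let us stand at the reactant end of the path and look at what is on the board: `C/C(OC(C)(C)C)=[C:1]1\[CH2:9][C:7](=O)[O:8]1`. The molecule holds a four-membered ring. Its ring atoms are C1, C9, C7 and O8, linked in that order and closed by the bond from O8 back to C1. C9 is the methylene of the ring, and C7 carries the carbonyl oxygen outside the ring. C1 carries the double bond out of the ring, to the carbon that bears the methyl group and the tert-butoxy group.

Now the whole reaction as we draw it: `C/C(OC(C)(C)C)=[C:1]1\[CH2:9][C:7](=O)[O:8]1>>CC(OC(C)(C)C)=[C:1]=[CH2:9].O=[C:7]=[O:8]`. As drawn, from left to right, this step is a loss of carbon dioxide from a 4-alkylidene beta-lactone to an allene.

Reading the two sides against each other, we find two bonds that break, C9-C7 and O8-C1, and both of them are ring bonds. C9-C1 rises to a double bond in the allene, and C7-O8 rises to a double bond in carbon dioxide.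

Let us agree on our terms for the walk along the path. For the numbers, barriers are counted from the minimum at the reactant end of the path; unless something else is named they are given in electronic energy, in the gas phase, at B3LYP-D3(BJ)/def2-SVP. For the bonds, the bond orders are of Wiberg's kind, in the IAO basis and the charges are IAO charges.

Our eyes go to C9-C7 and O8-C1. 26% into the stretch of the path in which the bonds change, the electronic energy at B3LYP-D3(BJ)/def2-SVP in the gas phase stands at 31.8 kcal/mol above the minimum at the reactant end of the path; C9-C7 is 1.55 Å long (bond order 0.90), O8-C1 is 1.95 Å long (0.64).

Where in this stretch does the transition state lie? The transition state lies at 58% of the stretch of the path in which the bonds change. Now the height of this saddle point. For the climb to it, the calculation gives a barrier in electronic energy above the minimum at the reactant end of the path at B3LYP-D3(BJ)/def2-SVP in the gas phase that comes to 48.4 kcal/mol. Beside it we place a barrier in electronic energy above the minimum at the reactant end of the path at ωB97M-V/def2-TZVP//B3LYP-D3(BJ)/def2-SVP in the gas phase that comes to 53.5 kcal/mol.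

Which of the two breaking bonds has come further at the saddle point? At the transition state, O8-C1 is further along than C9-C7. And how far have the two of them come there, taken as a pair? The two breaking bonds have made 62% of their change in bond order at the transition state, on average: by that measure (under 40% early, over 60% late) it is late; where it lies on the way, in per cent of the stretch, is another measure.

Do C9-C7 and O8-C1 change together or one after the other along the whole path? Along the path C9-C7 lags behind O8-C1. At what point of the stretch is each of them half changed? O8-C1 is half changed at 40% of the stretch of the path in which the bonds change, and C9-C7 is half changed at 63% of that stretch. Along the path the bonds change in one stage.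

We look once more at C9 and C7, and at O8 and C1, on the far side of the saddle point. 99% into the stretch of the path in which the bonds change, the electronic energy at B3LYP-D3(BJ)/def2-SVP in the gas phase stands at 25.7 kcal/mol above the minimum at the reactant end of the path; C9-C7 is 2.26 Å long (bond order 0.09), O8-C1 is 2.50 Å long (0.02). At 99% of that stretch the path is not yet at its end: the energy there lies 29.7 kcal/mol above the minimum at the product end of the path. The step as a whole shows a reaction energy in electronic energy between the minima at the two ends of the path at B3LYP-D3(BJ)/def2-SVP in the gas phase that comes to -4.0 kcal/mol.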